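`CO[C:7](C)=[C:5]=O.C[C:9]1=[CH:1]C1>>CO[C@@:7]1(C)[C:5](=O)[C@H:1]2C[C@@:9]12C`

`C[C:7](C)=[C:5]=O.C[C:9]1=[CH:1]C1>>C[C:7]1(C)[C:5](=O)[C@@H:1]2C[C@:9]12C`

One class holds both reactions shown: taken from left to right as drawn, either one is a [2+2] cycloaddition of a ketene with an alkene to a cyclobutanone.

One swap separates the two: the methoxy member has a methoxy group on C7 where the methyl member has a methyl group. Everything else in the drawings is common to both, so these notes treat the two as one case.

Left-hand side of each reaction: two separate molecules. One is the ketene, with C7 double-bonded to C5 and C5 double-bonded to oxygen; C7 also bears a methyl group in both members. The other is a three-membered carbon ring with a double bond between C9 and C1, a methyl group on C9 and a hydrogen on C1.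

Right-hand side: one molecule, the cyclobutanone, whose four-membered ring runs C7, C5, C1, C9 and shares C1 and C9 with the three-membered ring.

Two bonds form, C7-C9 and C5-C1. C7-C5 drops to a single bond. C1-C9 drops to a single bond.

Now the changed group. On each side it stands directly on an atom whose bonds change: on the left on C7, the ketene carbon with the double bond to C5; on the right on C7, a ring carbon with four single bonds, bonded to C5 and C9.

Lower means more negative or less positive, and a lower member is named only where the two differ by more than 1.0 kcal/mol; neither the kind of energy nor the medium changes: each number is an electronic reaction energy in the gas phase; both reaction energies are defined alike: the difference between the separate, relaxed molecules of the two sides, with the left-hand side subtracted; the four numbers rest on the structures optimised at B3LYP-D3(BJ)/def2-SVP.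

The methoxy member has a reaction energy of -62.8 kcal/mol at B3LYP-D3(BJ)/def2-SVP, the methyl member one of -53.4 kcal/mol: the methoxy member is lower in reaction energy by 9.4 kcal/mol.

At ωB97M-V/def2-TZVP, -64.7 kcal/mol is computed as the reaction energy of the methoxy member, -55.3 kcal/mol as that of the methyl member: a difference of 9.4 kcal/mol, and the methoxy member lies lower.

The methyl member's reaction energy less the methoxy member's equals the energy of an exchange on paper, in which the methyl member's reaction runs forwards and the methoxy member's backwards.

Between B3LYP-D3(BJ)/def2-SVP and ωB97M-V/def2-TZVP the shifts in reaction energy are -1.9 kcal/mol for the methoxy member, -1.9 kcal/mol for the methyl member: the difference stays at +9.4 kcal/mol, the same to the tenth.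

For this class the count runs over 45 pairs, which draw on 58 reactions: this change of level shifts a reaction energy by 0.8 kcal/mol and the difference within a pair by 0.4 kcal/mol, median sizes; in eight pairs out of ten the difference changes by at most 0.7 kcal/mol; ranking is possible at B3LYP-D3(BJ)/def2-SVP for 39 pairs: at ωB97M-V/def2-TZVP the ranking comes out the same in 39, opposite in none, too close to call in none; that count includes this pair.

In the case of one more pair from this class, the difference at ωB97M-V/def2-TZVP can be put equal to the one at B3LYP-D3(BJ)/def2-SVP, a rule that is off by 0.7 kcal/mol or less eight times out of ten; of the 39 ranked pairs the ranking survives in 39; the 0.4 kcal/mol of a difference compares with 0.8 kcal/mol for a reaction energy on its own: at least double; agreement between the two settings is counted; the accuracy of either level is a separate matter.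

The rule holds exactly here: the difference is the same to the tenth at both settings; at B3LYP-D3(BJ)/def2-SVP as at ωB97M-V/def2-TZVP, the lower reaction energy belongs to the methoxy member.

How often such an estimate holds was counted on some computed cases of the class; for further cases it may hold less often.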